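`O=[C:8]=[CH:1]Br.C1CC1[CH:7]=[O:4]`

C1-C7 forms. C8-O4 forms. C1-C8 drops to a single bond. C7-O4 drops to a single bond. That is my list of changes, and I commit to it.

Now I check it against the two partners. In `O=[C:8]=[CH:1]Br`, C8 carries an outer oxygen by a double bond, and C1 carries the bromine and a hydrogen. In `[O:4]=[CH:7]C1CC1`, C7 carries a hydrogen and a three-membered carbon ring, and O4 is double-bonded to C7. C1 joins C7 and O4 joins C8, so C1, C7, O4 and C8 close a ring. The product `O=[C:8]1[O:4][C@@H:7](C2CC2)[C@@H:1]1Br` has that four-membered ring, and C8 keeps its outer oxygen. Bromine stays on C1. The three-membered ring stays on C7.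

I have one step to look at, so I need its saddle point. The saddle point and the minima on both sides were optimised at B3LYP-D3(BJ)/def2-SVP, in the gas phase. Single points on those geometries come next, B3LYP/6-31G(d) and then M06-2X/def2-TZVP.

Three questions stand open. How high is the barrier at the geometry's own level? What does each single point give? How far does each one lie from the geometry's own level?

I fix my convention now: unless something else is named, an energy here is an electronic energy at B3LYP-D3(BJ)/def2-SVP in the gas phase, and a barrier is counted from the separated molecules.

The calculation gives a barrier in electronic energy above the separated molecules at B3LYP-D3(BJ)/def2-SVP in the gas phase that comes to 13.1 kcal/mol. I turn to the single points and write down a barrier in electronic energy above the separated molecules at B3LYP/6-31G(d)//B3LYP-D3(BJ)/def2-SVP in the gas phase that comes to 15.9 kcal/mol. Beside it I put a barrier in electronic energy above the separated molecules at M06-2X/def2-TZVP//B3LYP-D3(BJ)/def2-SVP in the gas phase that comes to 18.0 kcal/mol.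

Now the reaction energies, in the same order of levels. I begin with a -33.3 kcal/mol reaction energy in electronic energy between the separate, relaxed molecules of the two sides at B3LYP-D3(BJ)/def2-SVP in the gas phase. I note a -29.6 kcal/mol reaction energy in electronic energy between the separate, relaxed molecules of the two sides at B3LYP/6-31G(d)//B3LYP-D3(BJ)/def2-SVP in the gas phase. The third entry is a -32.7 kcal/mol reaction energy in electronic energy between the separate, relaxed molecules of the two sides at M06-2X/def2-TZVP//B3LYP-D3(BJ)/def2-SVP in the gas phase.

I return to the saddle point for the third question, and I keep the same order. In electronic energy in the gas phase, the change from B3LYP-D3(BJ)/def2-SVP to B3LYP/6-31G(d)//B3LYP-D3(BJ)/def2-SVP raises the barrier, counted from the separated molecules, by 2.8 kcal/mol. For the second single point, in electronic energy in the gas phase, the change from B3LYP-D3(BJ)/def2-SVP to M06-2X/def2-TZVP//B3LYP-D3(BJ)/def2-SVP raises the barrier, counted from the separated molecules, by 4.9 kcal/mol.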